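`[cH:3]1[cH:1][n:8][n:6][cH:7][n:9]1.C=CC[CH:4]=[CH2:11]`

Notes on the six-membered ring with three nitrogens plus pentadiene. On the ring, C1 carries one hydrogen and sits between C3 and N8. C7 also carries one hydrogen and sits between the two nitrogens N6 and N9. So both reacting ring carbons stand right next to nitrogen. On the other partner, C4 carries the allyl chain and C11 is a bare methylene end. The second alkene, at the end of that chain, is untouched in the drawing.

The step as drawn: `[cH:3]1[cH:1][n:8][n:6][cH:7][n:9]1.C=CC[CH:4]=[CH2:11]>>C=CC[C@@H:4]1[C@H:1]2[CH:3]=[N:9][C@H:7]([N:6]=[N:8]2)[CH2:11]1`. The step drawn here, read from left to right, is a Diels-Alder reaction of an azine with an alkene.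

Two new bonds form, C1-C4 and C7-C11, so C4 and C11 bridge C1 and C7. C4-C11 drops to a single bond, and in the drawn product N8-N6 is a double bond.

The forecaster reasoned that the nitrogens beside C1 and C7 would lower the frontier orbital energies of the ring. It reasoned that this would make the ring a good partner for an unactivated alkene. The forecaster thought the allyl group a weak donor, so the electronic match should be moderate. The forecaster assumed that the ring's own stabilisation would have to be given up at the saddle point. The forecaster judged that the barrier would reflect both pulls.

The forecaster argued that trading two pi bonds for two sigma bonds should release a lot of energy. It reasoned that the lost ring stabilisation and the bridged skeleton would offset much of that. It expected the adduct to lie below the separated molecules.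

How high is the climb? One convention for everything below: unless the sentence names something else, read every energy as electronic energy at ωB97M-V/def2-TZVP on geometries from B3LYP-D3(BJ)/def2-SVP in the gas phase and every barrier as measured from the separated molecules. The calculation finds a barrier that comes to 19.1 kcal/mol above the separated molecules, in electronic energy at ωB97M-V/def2-TZVP//B3LYP-D3(BJ)/def2-SVP in the gas phase. The blind forecast of 24.0 kcal/mol for the barrier in electronic energy above the separated molecules at ωB97M-V/def2-TZVP//B3LYP-D3(BJ)/def2-SVP in the gas phase proved 4.9 kcal/mol too high.

The reactant end of the path is a complex of the two partners, a minimum of its own. Counting from it, the saddle point carries a barrier that comes to 23.0 kcal/mol above the complex of the two partners, in electronic energy at ωB97M-V/def2-TZVP//B3LYP-D3(BJ)/def2-SVP in the gas phase. Counted from the complex of the two partners the barrier in electronic energy at B3LYP-D3(BJ)/def2-SVP in the gas phase is 5.5 kcal/mol higher than counted from the separated molecules. One caution: in a basis of this size each partner borrows the other's basis functions once the two are close, which lowers the complex and the transition state by a few kcal/mol against the separated molecules (basis-set superposition).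

Now keep the geometries and change the method. Across four levels, the barrier in electronic energy above the separated molecules in the gas phase, always with the saddle point and the minima on both sides as optimised at B3LYP-D3(BJ)/def2-SVP, comes to 15.5 kcal/mol at B3LYP-D3(BJ)/def2-SVP, 14.9 kcal/mol at M06-2X/6-31G(d), 21.2 kcal/mol at ωB97X-D/def2-TZVP and 19.1 kcal/mol at ωB97M-V/def2-TZVP. Next, two comparisons, one at a time. Set against B3LYP-D3(BJ)/def2-SVP, M06-2X/6-31G(d)//B3LYP-D3(BJ)/def2-SVP moves the barrier, counted from the separated molecules, by 0.6 kcal/mol: the two values count as about the same; both barriers are in electronic energy in the gas phase. Set against B3LYP-D3(BJ)/def2-SVP, ωB97X-D/def2-TZVP//B3LYP-D3(BJ)/def2-SVP raises the barrier, counted from the separated molecules, by 5.7 kcal/mol; both barriers are in electronic energy in the gas phase.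

Where does the step lead? The path delivers a reaction energy that comes to -15.7 kcal/mol between the minima at the two ends of the path, in electronic energy at ωB97M-V/def2-TZVP//B3LYP-D3(BJ)/def2-SVP in the gas phase. Its companion figure is a reaction energy that comes to -10.7 kcal/mol between the minima at the two ends of the path, in electronic energy at B3LYP-D3(BJ)/def2-SVP in the gas phase. The last figure is a reaction energy that comes to -20.5 kcal/mol between the separate, relaxed molecules of the two sides, in electronic energy at ωB97M-V/def2-TZVP//B3LYP-D3(BJ)/def2-SVP in the gas phase. The blind forecast of -12.0 kcal/mol for the reaction energy in electronic energy between the separate, relaxed molecules of the two sides at ωB97M-V/def2-TZVP//B3LYP-D3(BJ)/def2-SVP in the gas phase proved 8.5 kcal/mol too high.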